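`CC(C)[C:2](=[CH2:7])[CH2:4][N+:5](C)(C)[O-:1]`

This case turns on two bonds: C7-O1 has to form and C4-N5 has to break. The reaction as drawn is `CC(C)[C:2](=[CH2:7])[CH2:4][N+:5](C)(C)[O-:1]>>CC(C)[C:2]([CH2:7][O:1][N:5](C)C)=[CH2:4]`. As drawn, from left to right, this step is a [2,3]-Meisenheimer rearrangement of an allylic amine oxide.

In the reactant `CC(C)[C:2](=[CH2:7])[CH2:4][N+:5](C)(C)[O-:1]`, N5 carries two methyl groups, a formal positive charge and O1, which holds a formal negative charge. C4 joins N5 to C2, and C2 carries the isopropyl group and the double bond to C7. In the product `CC(C)[C:2]([CH2:7][O:1][N:5](C)C)=[CH2:4]`, O1 stands between C7 and N5, both formal charges are gone, and the double bond lies between C2 and C4. C2-C4 rises to a double bond and C7-C2 drops to a single bond. The three carbons C7, C2 and C4 thus exchange roles: the methylene end C7 takes up O1, and the methylene carbon C4, which held N5, becomes the doubly bonded end. The nitrogen-oxygen bond is present on both sides of the arrow.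

What the drawing leaves open is the path between these structures: how high it climbs, where its transition state lies, and in what order the bonds change. Two conventions apply from here on. The level is B3LYP-D3(BJ)/def2-SVP in the gas phase, the energies are given in electronic energy and a barrier is counted from the minimum at the reactant end of the path, unless something else is named. By bond order is meant the Wiberg bond order in the IAO basis, by charge the IAO charge.

Two pairs of atoms deserve attention along the path, C7 with O1 and C4 with N5. On the computed path, at 2% of the stretch of the path in which the bonds change, the electronic energy at B3LYP-D3(BJ)/def2-SVP in the gas phase is 2.3 kcal/mol above the minimum at the reactant end of the path, with C7-O1 at 2.79 Å (bond order 0.03), C4-N5 at 1.61 Å (0.80).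

The next place to ask about is the saddle point. Where does the transition state lie? The transition state is reached at 50% of the stretch of the path in which the bonds change. How high does it stand? The path has a barrier of 8.3 kcal/mol at B3LYP-D3(BJ)/def2-SVP in the gas phase, in electronic energy, above the minimum at the reactant end of the path. Alongside it, the calculation has a barrier of 19.1 kcal/mol at ωB97M-V/def2-TZVP//B3LYP-D3(BJ)/def2-SVP in the gas phase, in electronic energy, above the minimum at the reactant end of the path.

Which of the two bonds has come further there, C4-N5 or C7-O1? At the transition state, C7-O1 is less advanced than C4-N5. Is this saddle point early, central or late when judged by bond order? At the transition state the two forming and breaking bonds stand, on average, at 46% of their change in bond order; under 40% counts as early and over 60% as late, so it is central; the per cent of the stretch measures something else, the place on the way.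

Do C4-N5 and C7-O1 change together or one after the other? Along the path C4-N5 changes before C7-O1. Placed on the stretch, C4-N5 reaches half of its change at 40% of the stretch of the path in which the bonds change, and C7-O1 reaches half of its change at 65% of that stretch. The path runs in one stage.

The same two pairs of atoms come up once more, C7 with O1 and C4 with N5, at the close of that stretch. At 100% of the stretch of the path in which the bonds change, the electronic energy at B3LYP-D3(BJ)/def2-SVP in the gas phase is 6.1 kcal/mol below the minimum at the reactant end of the path, with C7-O1 at 1.48 Å (bond order 0.89), C4-N5 at 2.60 Å (0.03). At 100% of that stretch the path is not yet at its end: the energy there lies 14.6 kcal/mol above the minimum at the product end of the path. The step has a reaction energy of -20.7 kcal/mol at B3LYP-D3(BJ)/def2-SVP in the gas phase, in electronic energy, between the minima at the two ends of the path.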